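`[cH:4]1[cH:1][cH:6][n:10][n:8][cH:9]1.CC/[CH:3]=[CH:5]/C=O`

The bonds C6-C3 and C9-C5 have to be made across `[cH:4]1[cH:1][cH:6][n:10][n:8][cH:9]1.CC/[CH:3]=[CH:5]/C=O>>CC[C@H:3]1[C@@H:6]2[CH:1]=[CH:4][C@@H:9]([N:8]=[N:10]2)[C@@H:5]1C=O`. As drawn, from left to right, this step is a Diels-Alder reaction of an azine with an alkene. On the left stand two molecules. The azine is pyridazine, a six-membered ring with two adjacent nitrogen atoms. Its ring atoms run C4, C1, C6, N10, N8, C9, and each of its carbons carries one hydrogen. The alkene is an open-chain aldehyde of five carbon atoms, drawn E: C3 carries an ethyl group and one hydrogen, C5 a formyl group and one hydrogen. On the right stands one bicyclic molecule, in which two bridgehead carbons are joined by three bridges of two atoms each. C6 and C9 are the bridgeheads; C3 and C5 make up one bridge, C1 and C4 another, N10 and N8 the remaining one. C3-C5 drops to a single bond. C4-C1 and N10-N8 each rise to a double bond. The ring bonds C1-C6, C4-C9, C6-N10 and N8-C9 each drop to a single bond. No pair of atoms bonded on the left is parted on the right. The product is drawn with a defined configuration at C3, C5, C6 and C9. Both levels are run on one set of geometries, from B3LYP-D3(BJ)/def2-SVP; the energies are electronic, in the gas phase; a reaction energy is the difference between the separate, relaxed molecules of the two sides. The reaction energy of this step is -4.1 kcal/mol at B3LYP-D3(BJ)/def2-SVP, -8.8 kcal/mol at ωB97M-V/def2-TZVP, a shift of -4.7 kcal/mol. Among the 586 steps counted for this class, the median shift is -3.8 kcal/mol and eight of ten fall between -5.1 kcal/mol and -2.7 kcal/mol; this step, one of those counted, lies inside that span. As to a further step of the class, take 3.8 kcal/mol off the value at B3LYP-D3(BJ)/def2-SVP, and the result estimates that step's reaction energy at ωB97M-V/def2-TZVP, with a margin of 1.3 kcal/mol (how far that span reaches from its median); that margin is on the change of level alone. On this step: -4.1 kcal/mol less 3.8 kcal/mol gives -7.9 kcal/mol, against -8.8 kcal/mol at ωB97M-V/def2-TZVP; the difference, 0.9 kcal/mol, is inside the margin.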